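Let us begin with what the forecaster had in front of it: the structures of the two molecules, the bonds that change, the level and the medium, and no number from the calculation at all. For the next few minutes we stay on that footing, with no energy, no length and no charge on the whiteboard. We write the step as drawn: `CC[C:6]#[N+:3][CH2-:8].C1CC1[CH:2]=[CH2:7]>>CC[C:6]1=[N:3][CH2:8][C@@H:2](C2CC2)[CH2:7]1`. As drawn, from left to right, this step is a 1,3-dipolar cycloaddition of a nitrile ylide to an alkene. Partner A is `[CH2-:8][N+:3]#[C:6]CC`, which bears N3, C6 and C8, and partner B is `[CH2:7]=[CH:2]C1CC1`, which bears C2 and C7.

Let us read the drawing slowly. In partner A the nitrogen N3 sits between C6 and C8. C6 carries the ethyl group, and C8 is a methylene end with a formal negative charge, while N3 bears a formal positive one. In partner B the double bond joins C2 and C7. C2 carries the cyclopropyl group, and C7 is the terminal carbon. Two bonds form, C6-C7 and C8-C2, while N3-C6 drops from a triple to a double bond and C7-C2 drops to a single bond. The drawn product has a five-membered ring with a carbon-nitrogen double bond in it, and the cyclopropyl group stays on as a substituent.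

What would somebody reason from this alone? The forecaster reasoned that the frontier orbitals of the two partners should lie close in energy. It thought that the step should release a great deal of energy, since two sigma bonds would replace two weak pi interactions. It concluded that the barrier should be low and that the transition state should stand early on the path. The ethyl group on C6 was thought to add only mild donation. The forecaster argued that the cyclopropyl group on C2 would raise the barrier slightly. The forecaster pictured C6 as carbene-like with a large orbital coefficient. It expected the bond from C6 to the terminal carbon C7 to be well on its way at the transition state, and it expected the bond from C8 to the substituted carbon C2 to stay long.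

Now we open the calculation and take the geometry. The saddle point carries a single imaginary frequency of 312i cm-1. The path has a single stage. We start at the terminal carbon of partner B, where the optimised structure has C6-C7 at 2.40 Å at the transition state. The forecast of 2.25 Å for C6-C7 turned out 0.15 Å too short, which counts as a hit. At the methylene end of partner A, the saddle point shows C8-C2 at 2.53 Å. The forecast of 2.60 Å for C8-C2 turned out 0.07 Å too long, which counts as a hit. Where the path ends we come to C6-C7 at 1.52 Å at the product end of the path and C8-C2 at 1.55 Å.

For progress along the path we turn to bond orders: by bond order is meant the Wiberg bond order in the IAO basis, by charge the IAO charge, at B3LYP-D3(BJ)/def2-SVP. The saddle point has a C6-C7 bond order of 0.25 at the transition state and a C8-C2 bond order of 0.23. Alongside these stand a C7-C2 bond order of 1.68 and a C8-N3 bond order of 1.44. C6-C7 has covered 25% of the way to its product bond order, and C8-C2 has covered 24% of the way to its product bond order. On average the two forming bonds stand at 24% of their change in bond order, with a synchronicity of 0.97 at the transition state. The blind forecast that the transition state would be early holds: the transition state is early. Along the path C6-C7 and C8-C2 change together, and at the transition state, C6-C7 and C8-C2 are about equally far along. The motion at the saddle point has its own division: of the stretching of the two forming bonds in the imaginary mode, C6-C7 makes up 34%, and of the stretching of the two forming bonds in the imaginary mode, C8-C2 makes up 66%.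

Charge moves as well: partner A has given up 0.10 e of charge at the transition state, and partner B has taken up 0.10 e of charge at the transition state. Within partner A we read C6 with a charge of -0.07 e at the reactant end of the path and C6 with a charge of 0.05 e at the transition state. Within partner B we read C2 with a charge of -0.11 e at the reactant end of the path and C2 with a charge of -0.16 e at the transition state.

We turn to energies now, and the level is ωB97M-V/def2-TZVP//B3LYP-D3(BJ)/def2-SVP in the gas phase, the energies are given in electronic energy and a barrier is counted from the separated molecules, unless something else is named. Over the whole step the calculation gives a reaction energy of -77.7 kcal/mol at ωB97M-V/def2-TZVP//B3LYP-D3(BJ)/def2-SVP in the gas phase, in electronic energy, between the separate, relaxed molecules of the two sides. Bending the partners into their saddle-point shapes is the next item on the board: the electronic distortion energy of partner B at B3LYP-D3(BJ)/def2-SVP in the gas phase, 4.2 kcal/mol, is smaller than that of partner A, 10.7 kcal/mol. Against that cost stands an electronic interaction energy of -10.3 kcal/mol between the two distorted partners at the transition state at B3LYP-D3(BJ)/def2-SVP in the gas phase.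

How high is the barrier? In the calculation, one set of structures, the saddle point and the minima on both sides as optimised at B3LYP-D3(BJ)/def2-SVP, gives a barrier in electronic energy above the separated molecules in the gas phase of 4.7 kcal/mol at B3LYP-D3(BJ)/def2-SVP, 9.9 kcal/mol at B3LYP/6-31G(d), 3.6 kcal/mol at PBE0-D3(BJ)/def2-SVP, 4.8 kcal/mol at PBE0-D3(BJ)/def2-TZVP and 7.4 kcal/mol at ωB97M-V/def2-TZVP. The blind forecast of 8.0 kcal/mol for the barrier in electronic energy above the separated molecules at ωB97M-V/def2-TZVP//B3LYP-D3(BJ)/def2-SVP in the gas phase turned out 0.6 kcal/mol too high, which counts as a hit.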